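Trace the reaction `[CH2:2]=[NH+:8][CH2-:6].C[C:1]#[C:9]c1cccc([N+](=O)[O-])c1>>C[C:1]1=[C:9](c2cccc([N+](=O)[O-])c2)[CH2:6][NH:8][CH2:2]1` along its path, naming the bonds that change, the place of the transition state and the height of the barrier.

Start with the two reactants as drawn. In `[CH2:2]=[NH+:8][CH2-:6]` the atoms C2 and C6 are methylene ends, each bonded to N8 and each bearing two hydrogens. N8 bears one hydrogen and a formal positive charge and is drawn with a double bond to C2, while C6 bears the formal negative charge and has a single bond to N8. In `C[C:1]#[C:9]c1cccc([N+](=O)[O-])c1` the triple bond joins C1 and C9. A methyl group sits on C1, and on C9 sits a phenyl ring with a nitro group in the meta position. The two ends of the ylide differ in the drawing only by their bonds to N8 and their formal charges, while the two alkyne carbons differ by their groups.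

The product is `C[C:1]1=[C:9](c2cccc([N+](=O)[O-])c2)[CH2:6][NH:8][CH2:2]1`. It holds a five-membered ring with one nitrogen atom. Reading round that ring by the labels gives C1, C9, C6, N8 and C2, with C2 joined back to C1. The methyl group is still on C1, the nitrophenyl ring is still on C9, and N8 still bears its hydrogen. Two bonds form: C2-C1 and C6-C9. C2-N8 drops to a single bond. C1-C9, triple in the alkyne, is drawn double in the ring.

As drawn, from left to right, this step is a 1,3-dipolar cycloaddition of an azomethine ylide to an alkyne.

Energies and bond orders come next, and both need a convention. Here, unless the sentence names something else, read every energy as electronic energy at B3LYP-D3(BJ)/def2-SVP in the gas phase and every barrier as measured from the complex of the two partners. In the same way, by bond order is meant the Wiberg bond order in the IAO basis. Along the path the bonds change in one stage. The atoms to watch along the path are C2 and C1 on one side and C6 and C9 on the other.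

What distances separate C2 from C1 and C6 from C9 near the start of the stretch in which the bonds change? The point at 1% of the stretch of the path in which the bonds change has an electronic energy at B3LYP-D3(BJ)/def2-SVP in the gas phase of 1.8 kcal/mol above the complex of the two partners, with 2.76 Å for C2-C1 (bond order 0.08), 2.87 Å for C6-C9 (0.05).

Where does the transition state lie? The transition state comes at 25% of the stretch of the path in which the bonds change. Judged by how far the bond changes have come at the transition state, 18% on average (under 40% early, over 60% late), the transition state is early; the per cent of the stretch says where it lies on the way, which is another measure.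

How high is the barrier? The calculation gives a 3.4 kcal/mol barrier in electronic energy above the complex of the two partners at B3LYP-D3(BJ)/def2-SVP in the gas phase, next to a 4.8 kcal/mol barrier in electronic energy above the complex of the two partners at ωB97M-V/def2-TZVP//B3LYP-D3(BJ)/def2-SVP in the gas phase.

And what do C2-C1 and C6-C9 look like on the far side of the transition state? The point at 49% of the stretch of the path in which the bonds change has an electronic energy at B3LYP-D3(BJ)/def2-SVP in the gas phase of 3.2 kcal/mol below the complex of the two partners, with 2.04 Å for C2-C1 (bond order 0.57), 2.37 Å for C6-C9 (0.38).

The point at 49% of that stretch is not the path's end: its energy stands 72.7 kcal/mol above the minimum at the product end of the path. The calculation assigns the step a reaction energy of -75.9 kcal/mol in electronic energy between the minima at the two ends of the path at B3LYP-D3(BJ)/def2-SVP in the gas phase.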